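`N#CC[S:6](=O)CC#N.N#Cc1ccc([C:5](=[O:9])[O:2][OH:3])cc1`

What has to be known before a barrier can be quoted at all? The structures come first. Sulfur S6 carries one oxygen and two methylene groups, and each methylene group bears a cyano group. In the other molecule O3 carries H3 and is bonded to O2; O2 is bonded to C5, which also holds the carbonyl oxygen O9 and stands on a benzene ring with a cyano group para to it. The reaction as drawn is `N#CC[S:6](=O)CC#N.N#Cc1ccc([C:5](=[O:9])[O:2][OH:3])cc1>>N#CC[S:6](=O)(CC#N)=[O:3].N#Cc1ccc([C:5]([OH:9])=[O:2])cc1`. Reading the two sides, S6-O3 forms, H3-O9 forms, O3-H3 breaks and O3-O2 breaks. C5-O9 drops to a single bond, and O2-C5 rises to a double bond. The step drawn here, read from left to right, is an oxidation of a sulfoxide to a sulfone by a peracid. The barrier is computed for the neutral sulfoxide and the neutral peracid in the gas phase, so it gives no rate, and this step alone does not show how a sulfoxide compares with its sulfide.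

One saddle point remains to be examined. How high is it, in which kind of energy, and counted from where? The setting, unless another is named: electronic energy, ωB97M-V/def2-TZVP//B3LYP-D3(BJ)/def2-SVP, the gas phase, with a barrier measured from the separated molecules. The saddle point carries a barrier of 22.4 kcal/mol in electronic energy above the separated molecules at ωB97M-V/def2-TZVP//B3LYP-D3(BJ)/def2-SVP in the gas phase.

What does zero-point energy do to that figure? The calculation has a barrier of 22.1 kcal/mol in electronic energy with zero-point energy above the separated molecules at ωB97M-V/def2-TZVP//B3LYP-D3(BJ)/def2-SVP in the gas phase. Enthalpy is the next kind to check, and here the saddle point shows a barrier of 22.2 kcal/mol in enthalpy above the separated molecules at ωB97M-V/def2-TZVP//B3LYP-D3(BJ)/def2-SVP in the gas phase. Free energy comes next, with a barrier of 33.3 kcal/mol in free energy (harmonic, 1 atm) above the separated molecules at ωB97M-V/def2-TZVP//B3LYP-D3(BJ)/def2-SVP in the gas phase. That value raises a further question, the handling of soft vibrations. The treatment of low modes after Grimme gives each vibration an entropy between that of a harmonic oscillator and that of a free rotor, closer to the rotor the softer the vibration, while zero-point energy and enthalpy stay harmonic. This treatment yields a barrier of 35.6 kcal/mol in free energy (low modes after Grimme, 1 atm) above the separated molecules at ωB97M-V/def2-TZVP//B3LYP-D3(BJ)/def2-SVP in the gas phase. Does the standard state matter as well? The harmonic treatment now brings a barrier of 31.4 kcal/mol in free energy (harmonic, 1 M) above the separated molecules at ωB97M-V/def2-TZVP//B3LYP-D3(BJ)/def2-SVP in the gas phase. The treatment after Grimme brings a barrier of 33.7 kcal/mol in free energy (low modes after Grimme, 1 M) above the separated molecules at ωB97M-V/def2-TZVP//B3LYP-D3(BJ)/def2-SVP in the gas phase.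

What happens when the count starts elsewhere? The saddle point then has a barrier of 29.8 kcal/mol in electronic energy above the complex of the two partners at ωB97M-V/def2-TZVP//B3LYP-D3(BJ)/def2-SVP in the gas phase. In free energy the same zero leads to a barrier of 28.8 kcal/mol in free energy (low modes after Grimme, 1 M) above the complex of the two partners at ωB97M-V/def2-TZVP//B3LYP-D3(BJ)/def2-SVP in the gas phase. How far apart do the two zeros lie? Counted from the complex of the two partners the barrier in electronic energy at B3LYP-D3(BJ)/def2-SVP in the gas phase is 11.0 kcal/mol higher than counted from the separated molecules. Keep basis-set superposition in mind: with a double-zeta basis, partners that sit close use each other's basis functions, so the complex and the saddle point both come out a few kcal/mol too low relative to the separated molecules.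

Where does the step lead? The path ends with a reaction energy that comes to -56.8 kcal/mol in electronic energy between the minima at the two ends of the path at B3LYP-D3(BJ)/def2-SVP in the gas phase. The same path also shows a reaction energy that comes to -71.7 kcal/mol in electronic energy between the minima at the two ends of the path at ωB97M-V/def2-TZVP//B3LYP-D3(BJ)/def2-SVP in the gas phase.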